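Which bonds are made and broken in `[NH:4]=[CH2:7].N#C[CH:9]=O>>N#C[C:9](=O)[NH:4][CH3:7]`, and how is the barrier of this step corrected between two kinds of energy? The bonds to be made are C7-H9 and N4-C9, and the bond to be broken is C9-H9. A carbon-hydrogen bond forms, a carbon-nitrogen bond forms, a carbon-hydrogen bond breaks and a carbon-nitrogen double bond becomes a single bond: this step and the other members of its class, steps that start from two molecules, taken from a public data set and computed anew, share this pattern of bonds. Of a structure only the changing bonds, and which of them have an atom in common, decide on membership; 9 non-hydrogen atoms is the largest member's size.

Methanimine, `[NH:4]=[CH2:7]`, is an imine: C7 bears two hydrogens and is doubly bonded to N4, which bears one hydrogen. Formyl cyanide, `N#C[CH:9]=O`, is an aldehyde: C9 bears H9, a doubly bonded oxygen and a cyano group. Neither molecule carries a formal charge. The two new bonds go to the two ends of the imine: N4 receives C9 with its oxygen and cyano group, and C7 receives H9. In the same step C7-N4 drops to a single bond. At the saddle point the reacting atoms C7, N4, C9 and H9 form a ring of four atoms. The product, `[CH3:7][NH:4][C:9](=O)C#N`, is an amide: C9 now bears N4 in place of H9, N4 bears two carbons and a hydrogen, and C7 has become a methyl carbon with the former H9 as its third hydrogen.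

Both barriers count from the separated molecules, at B3LYP-D3(BJ)/def2-SVP, with geometries and harmonic frequencies of that level, as ideal gases at 298.15 K and 1 atm each; in this class two molecules meet at the saddle point. Three terms lead from the electronic barrier to the free energy of activation: zero-point energy, thermal enthalpy, and minus the temperature times the entropy, each as a change. This step's barrier: 49.1 kcal/mol in electronic energy, 60.3 kcal/mol in free energy; the correction is +11.2 kcal/mol. The entropy term alone comes to +12.4 kcal/mol: at the saddle point two molecules move as one unit, and free motion has turned into vibration. Among 31 steps of this class the correction runs from +10.3 kcal/mol to +13.1 kcal/mol in four cases of five, with +11.3 kcal/mol as its median; the step told here lies inside that range. With only the electronic barrier of a further step in hand: add 11.3 kcal/mol, keep 1.8 kcal/mol as margin; at least four of five counted steps lay inside. Applied here the rule yields 60.4 kcal/mol, the calculation 60.3 kcal/mol; that leaves 0.1 kcal/mol, which is inside the margin.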